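What is the barrier of the step below, and how does that number move with the kind of energy and the level of theory? In the six-membered ring of `CC[c:9]1nc[cH:7][n:3][n:5]1`, the ethyl group sits on C9, which is bonded to N5 and to a third ring nitrogen; C7 carries a hydrogen and is bonded to N3. In `c1coc(C[C:8]#[CH:2])n1`, C2 carries a hydrogen, and C8 carries a methylene group linked to a five-membered ring with one oxygen and one nitrogen. The step as drawn is `CC[c:9]1nc[cH:7][n:3][n:5]1.c1coc(C[C:8]#[CH:2])n1>>CC[c:9]1nc[cH:7][cH:2][c:8]1Cc1ncco1.[N:3]#[N:5]`. C9-C8 and C7-C2 form, C9-N5 and N3-C7 break, and N3 and N5 leave as `N#N`. Which energy of the saddle point is meant when someone names the barrier? From which zero is it counted, and how far does the figure depend on the level?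

The step drawn here, read from left to right, is a Diels-Alder reaction of a triazine or pyridazine with an alkyne in which dinitrogen leaves in the same kinetic step. From the saddle point the path followed at this level leads down to the aromatic ring and dinitrogen and passes the bicyclic adduct's geometry without stopping at a minimum.

For the height of the saddle point, energies are given in electronic energy at ωB97M-V/def2-TZVP//B3LYP-D3(BJ)/def2-SVP in the gas phase and a barrier is counted from the separated molecules, unless something else is named. The bare electronic energy is the starting point, and the calculation gives a 24.4 kcal/mol barrier in electronic energy above the separated molecules at ωB97M-V/def2-TZVP//B3LYP-D3(BJ)/def2-SVP in the gas phase. Zero-point energy is the next term, with a 25.6 kcal/mol barrier in electronic energy with zero-point energy above the separated molecules at ωB97M-V/def2-TZVP//B3LYP-D3(BJ)/def2-SVP in the gas phase. At B3LYP-D3(BJ)/def2-SVP in the gas phase, electronic energy with zero-point energy in place of electronic energy raises the barrier, counted from the separated molecules, by 1.2 kcal/mol.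

The enthalpy of activation is the difference in enthalpy between the saddle point and the starting molecules, a difference that includes zero-point and thermal energy beside the electronic energy. In enthalpy the step has a 24.9 kcal/mol barrier in enthalpy above the separated molecules at ωB97M-V/def2-TZVP//B3LYP-D3(BJ)/def2-SVP in the gas phase. At B3LYP-D3(BJ)/def2-SVP in the gas phase, enthalpy in place of electronic energy moves the barrier, counted from the separated molecules, by 0.5 kcal/mol: the two values count as about the same.

Free energy comes next, with a 39.7 kcal/mol barrier in free energy (harmonic, 1 atm) above the separated molecules at ωB97M-V/def2-TZVP//B3LYP-D3(BJ)/def2-SVP in the gas phase. At B3LYP-D3(BJ)/def2-SVP in the gas phase, free energy (harmonic, 1 atm) in place of electronic energy raises the barrier, counted from the separated molecules, by 15.3 kcal/mol. Treating the low modes after Grimme leaves a 40.1 kcal/mol barrier in free energy (low modes after Grimme, 1 atm) above the separated molecules at ωB97M-V/def2-TZVP//B3LYP-D3(BJ)/def2-SVP in the gas phase. At B3LYP-D3(BJ)/def2-SVP in the gas phase, free energy (low modes after Grimme, 1 atm) in place of electronic energy raises the barrier, counted from the separated molecules, by 15.7 kcal/mol. The standard state is the remaining choice. With the harmonic treatment the step then has a 37.9 kcal/mol barrier in free energy (harmonic, 1 M) above the separated molecules at ωB97M-V/def2-TZVP//B3LYP-D3(BJ)/def2-SVP in the gas phase. With the low modes after Grimme it has a 38.2 kcal/mol barrier in free energy (low modes after Grimme, 1 M) above the separated molecules at ωB97M-V/def2-TZVP//B3LYP-D3(BJ)/def2-SVP in the gas phase.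

Now the geometries stay and the method changes. Level after level on the same structures (the saddle point and the minima on both sides, from B3LYP-D3(BJ)/def2-SVP), the barrier in electronic energy above the separated molecules in the gas phase reads 19.5 kcal/mol at B3LYP-D3(BJ)/def2-SVP, 29.1 kcal/mol at B3LYP/6-31G(d), 22.8 kcal/mol at M06-2X/6-311+G(d,p), 21.3 kcal/mol at M06-2X/6-31G(d) and 24.4 kcal/mol at ωB97M-V/def2-TZVP. How far does each method sit from the one that supplied the geometries? Set against B3LYP-D3(BJ)/def2-SVP, B3LYP/6-31G(d)//B3LYP-D3(BJ)/def2-SVP raises the barrier, counted from the separated molecules, by 9.6 kcal/mol; both barriers are in electronic energy in the gas phase. Another functional appears with two basis sets. Set against B3LYP-D3(BJ)/def2-SVP, M06-2X/6-311+G(d,p)//B3LYP-D3(BJ)/def2-SVP raises the barrier, counted from the separated molecules, by 3.3 kcal/mol; both barriers are in electronic energy in the gas phase. Set against B3LYP-D3(BJ)/def2-SVP, M06-2X/6-31G(d)//B3LYP-D3(BJ)/def2-SVP raises the barrier, counted from the separated molecules, by 1.8 kcal/mol; both barriers are in electronic energy in the gas phase.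

Where does the step lead? The step has a reaction energy that comes to -95.9 kcal/mol in electronic energy between the minima at the two ends of the path at ωB97M-V/def2-TZVP//B3LYP-D3(BJ)/def2-SVP in the gas phase. The path shows a reaction energy that comes to -93.3 kcal/mol in electronic energy between the minima at the two ends of the path at B3LYP-D3(BJ)/def2-SVP in the gas phase.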